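`C[C@H](CO[CH3:7])[CH:9]=[O:8]`

Which bonds have to be made and broken here, and between which atoms? Read the labels on C7, C9 and O8 in this reaction: `C[C@H](CO[CH3:7])[CH:9]=[O:8]>>C[C@@H]1CO[CH2:7][C@@H:9]1[OH:8]`. The bonds that change in this step: a carbon-carbon bond forms, a hydrogen-oxygen bond forms, a carbon-hydrogen bond breaks and a carbon-oxygen double bond becomes a single bond; the members of its class, steps that start from one molecule, drawn from two public data sets and recomputed here, share this pattern. Of a structure only the changing bonds, and which of them have an atom in common, decide on membership; 10 non-hydrogen atoms is the largest member's size.

What is the starting molecule? You have an open chain with two oxygen groups in it: an aldehyde and a methyl ether. C9 is the aldehyde carbon, with O8 as its oxygen and one hydrogen of its own. C7 is the methyl carbon of the ether, and H7 is one of its three hydrogens. How are the two ends linked? C9 is bonded to a stereocentre that bears a methyl group and a hydrogen; that carbon is joined to a methylene group, the methylene group to the ether oxygen, and the ether oxygen to C7.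

Where does H7 go? C7-H7 breaks and H7 is taken up by O8, in the new bond O8-H7. C9-O8 drops to a single bond, and C7-C9 forms. At the saddle point, C7, H7, O8 and C9 form a ring of four atoms.

What is new in the product? You now have a ring of five atoms, with the ether oxygen as one of its members. C7 is a ring methylene bonded to C9, and C9 is a new stereocentre that bears one hydrogen and the hydroxyl group made of O8 and the former H7.

The two barriers told here count from the minimum at the reactant end of the path; in this class one molecule passes through the saddle point; all at B3LYP-D3(BJ)/def2-SVP, geometries and harmonic frequencies too, as an ideal gas at 298.15 K and 1 atm. To reach a free energy of activation the electronic barrier is corrected for zero-point energy, for thermal enthalpy and, through minus the temperature times its change, for entropy. This step has an electronic barrier of 77.3 kcal/mol; in free energy it stands at 76.0 kcal/mol: a correction of -1.3 kcal/mol. Over 96 counted steps of the class: a median correction of -2.3 kcal/mol, -3.3 kcal/mol to -1.1 kcal/mol for four in five; this step's correction lies inside that range. Taking 2.3 kcal/mol off the electronic barrier of each of these steps gave the one in free energy to within 1.2 kcal/mol in at least four cases in five: the margin to keep. Applied here the rule yields 75.0 kcal/mol, the calculation 76.0 kcal/mol; that leaves 1.0 kcal/mol, which is inside the margin.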